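The bonds to make and break can be read straight off the step as drawn, `C/[CH:6]=[CH:2]/[CH:7]=[CH2:9].N#Cc1cccc([CH:3]=[O:5])c1>>C[C@@H:6]1[CH:2]=[CH:7][CH2:9][C@H:3](c2cccc(C#N)c2)[O:5]1`. C9-C3 and C6-O5 are the two new bonds, and they join the ends of the four-carbon chain to the carbon and the oxygen of the aldehyde group. C3-O5 drops to a single bond, C9-C7 and C2-C6 drop to single bonds, and C7-C2 rises to a double bond. The product is a six-membered ring holding one oxygen, with the methyl group on C6 and the ring carrying the cyano group on C3.

As drawn, from left to right, this step is a hetero-Diels-Alder reaction of a diene with a heterodienophile.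

The structures of the saddle point and of the minima on both sides were optimised at B3LYP-D3(BJ)/def2-SVP in the gas phase. At that saddle point the reacting atoms form a ring of six atoms, endo. What I want to know is simple. How high is the barrier at the level that found these structures? And what number does each other level put on the same saddle point, as a single point on those structures?

What follows is electronic energy at B3LYP-D3(BJ)/def2-SVP in the gas phase, with each barrier counted from the separated molecules, wherever nothing else is named. On that footing, the calculation has a barrier of 15.9 kcal/mol at B3LYP-D3(BJ)/def2-SVP in the gas phase, in electronic energy, above the separated molecules. For the whole step it has a -24.2 kcal/mol reaction energy at B3LYP-D3(BJ)/def2-SVP in the gas phase, in electronic energy, between the separate, relaxed molecules of the two sides.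

Now the other levels. Start with B3LYP/def2-SVP, which shares its basis set with the level of the geometry. The step there shows a barrier of 25.8 kcal/mol at B3LYP/def2-SVP//B3LYP-D3(BJ)/def2-SVP in the gas phase, in electronic energy, above the separated molecules. Across the whole step comes a -17.1 kcal/mol reaction energy at B3LYP/def2-SVP//B3LYP-D3(BJ)/def2-SVP in the gas phase, in electronic energy, between the separate, relaxed molecules of the two sides. In electronic energy in the gas phase, the change from B3LYP-D3(BJ)/def2-SVP to B3LYP/def2-SVP//B3LYP-D3(BJ)/def2-SVP raises the barrier, counted from the separated molecules, by 9.9 kcal/mol.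

The same name with another basis set, B3LYP/6-31G(d), comes next. Here the saddle point stands at a barrier of 25.3 kcal/mol at B3LYP/6-31G(d)//B3LYP-D3(BJ)/def2-SVP in the gas phase, in electronic energy, above the separated molecules. The product side comes with a -16.9 kcal/mol reaction energy at B3LYP/6-31G(d)//B3LYP-D3(BJ)/def2-SVP in the gas phase, in electronic energy, between the separate, relaxed molecules of the two sides. In electronic energy in the gas phase, the change from B3LYP-D3(BJ)/def2-SVP to B3LYP/6-31G(d)//B3LYP-D3(BJ)/def2-SVP raises the barrier, counted from the separated molecules, by 9.4 kcal/mol.

Then a new name and a new basis set at once, PBE0-D3(BJ)/def2-TZVP. The calculation now has a barrier of 16.1 kcal/mol at PBE0-D3(BJ)/def2-TZVP//B3LYP-D3(BJ)/def2-SVP in the gas phase, in electronic energy, above the separated molecules. The whole step carries a -28.3 kcal/mol reaction energy at PBE0-D3(BJ)/def2-TZVP//B3LYP-D3(BJ)/def2-SVP in the gas phase, in electronic energy, between the separate, relaxed molecules of the two sides. In electronic energy in the gas phase, the change from B3LYP-D3(BJ)/def2-SVP to PBE0-D3(BJ)/def2-TZVP//B3LYP-D3(BJ)/def2-SVP moves the barrier, counted from the separated molecules, by 0.2 kcal/mol: the two values count as about the same.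

One name remains, with two basis sets, ωB97X-D/6-311+G(d,p) and ωB97X-D/def2-TZVP. The one with the Pople-style basis set shows a barrier of 20.6 kcal/mol at ωB97X-D/6-311+G(d,p)//B3LYP-D3(BJ)/def2-SVP in the gas phase, in electronic energy, above the separated molecules. Its figure for the whole step is a -25.8 kcal/mol reaction energy at ωB97X-D/6-311+G(d,p)//B3LYP-D3(BJ)/def2-SVP in the gas phase, in electronic energy, between the separate, relaxed molecules of the two sides. In electronic energy in the gas phase, the change from B3LYP-D3(BJ)/def2-SVP to ωB97X-D/6-311+G(d,p)//B3LYP-D3(BJ)/def2-SVP raises the barrier, counted from the separated molecules, by 4.7 kcal/mol.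

The other one shows a barrier of 22.2 kcal/mol at ωB97X-D/def2-TZVP//B3LYP-D3(BJ)/def2-SVP in the gas phase, in electronic energy, above the separated molecules. Its figure for the whole step is a -24.8 kcal/mol reaction energy at ωB97X-D/def2-TZVP//B3LYP-D3(BJ)/def2-SVP in the gas phase, in electronic energy, between the separate, relaxed molecules of the two sides. In electronic energy in the gas phase, the change from B3LYP-D3(BJ)/def2-SVP to ωB97X-D/def2-TZVP//B3LYP-D3(BJ)/def2-SVP raises the barrier, counted from the separated molecules, by 6.3 kcal/mol.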